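The reactant `COc1cccc([C:5]2=[CH:1][C:2](=O)[C@H:6]2OC)c1` is built on a four-membered ring. C2 carries the carbonyl oxygen. Its neighbour C6 carries a methoxy group and one hydrogen, and C6 is joined to C5 as well. C5 carries an aryl group with a second methoxy group on it, remote from the reacting atoms, and C5 is double-bonded to C1, which carries one hydrogen.

Two paths lead away from this structure, and they change the same bonds. C2-C6 breaks, C2-C1 rises to a double bond, C5-C6 rises to a double bond and C1-C5 drops to a single bond. The ring is gone in both products, and a ketene unit stands in its place. Written out for the first path, the step is `COc1cccc([C:5]2=[CH:1][C:2](=O)[C@H:6]2OC)c1>>COc1cccc(/[C:5]([CH:1]=[C:2]=O)=[CH:6]\OC)c1`. The paths part only in the geometry of the new alkene, one ending in the Z-alkene `CO/[CH:6]=[C:5](/[CH:1]=[C:2]=O)c1cccc(OC)c1` and the other in the E-alkene `CO/[CH:6]=[C:5](\[CH:1]=[C:2]=O)c1cccc(OC)c1`. In the Z-alkene the methoxy group on C6 stands cis to the aryl group on C5. In the E-alkene that methoxy group stands cis to the arm that ends in the ketene.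

What, then, can be said from the structures alone? The forecaster reasoned that the two paths would differ only in the sense of rotation at C6. The forecaster pictured the methoxy group turning outward on the way to the Z-alkene and inward on the way to the E-alkene. The forecaster argued that an oxygen lone pair turning inward would meet the breaking bond in a strongly destabilizing way. The forecaster reasoned that outward rotation would keep that lone pair away and would let the oxygen stabilize the forming alkene. The forecaster thought that inward rotation would also push the methoxy group toward C2. The forecaster judged that meeting the aryl group would be a smaller cost, since that ring could twist aside. The forecaster expected that the Z-alkene path would have the lower barrier, and it guessed how wide the gap would be.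

Barriers are counted from the reactant at its lowest located minimum; unless something else is named they are given in electronic energy, in the gas phase, at ωB97M-V/def2-TZVP//B3LYP-D3(BJ)/def2-SVP. The blind forecast that the Z-alkene path would have the lower barrier holds: the barrier in electronic energy above the reactant at its lowest located minimum at ωB97M-V/def2-TZVP//B3LYP-D3(BJ)/def2-SVP in the gas phase on the Z-alkene path, 26.2 kcal/mol, is lower than that on the E-alkene path, 37.7 kcal/mol. As for the size of the separation, the blind forecast of 8.0 kcal/mol for the gap by which the Z-alkene path would lie below the other, both barriers taken in electronic energy above the reactant at its lowest located minimum at ωB97M-V/def2-TZVP//B3LYP-D3(BJ)/def2-SVP in the gas phase, came out 3.5 kcal/mol too small.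

Setting the two paths side by side, the barrier in electronic energy above the reactant at its lowest located minimum at ωB97M-V/def2-TZVP//B3LYP-D3(BJ)/def2-SVP in the gas phase of the E-alkene path lies 11.5 kcal/mol above that of the Z-alkene path. Of the two, the Z-alkene path is favoured over the E-alkene path, of the paths computed.

The two products enter the comparison as well, each taken as a separate, relaxed molecule. The reaction energy in electronic energy between the separate, relaxed molecules of the two sides at ωB97M-V/def2-TZVP//B3LYP-D3(BJ)/def2-SVP in the gas phase on the E-alkene path, -0.7 kcal/mol, is lower than that on the Z-alkene path, 2.2 kcal/mol.

Next come the saddle points themselves, and their place along each path. In the calculation, the transition state is central in both paths. For the structures at these points, the bond orders are of Wiberg's kind, in the IAO basis and the charges are IAO charges, at B3LYP-D3(BJ)/def2-SVP. Three quantities at the breaking bond can then be compared across the pair, namely its length and the charges on its two carbon atoms. The two paths are about the same in the C2-C6 distance, the charge on C2 and the charge on C6, all at the transition state.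

The energies can also be read at the level that supplied the geometries, for the same two saddle points and the same reactant. There, the barrier in electronic energy above the reactant at its lowest located minimum at B3LYP-D3(BJ)/def2-SVP in the gas phase on the Z-alkene path, 22.7 kcal/mol, is lower than that on the E-alkene path, 33.7 kcal/mol.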